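`COC(=O)[c:3]1c(=O)o[cH:2][cH:1][cH:7]1.COC(=O)[CH:9]=[CH2:6]`

Bonds to make and break, with C3-C9 and C2-C6 in view, for this reaction: `COC(=O)[c:3]1c(=O)o[cH:2][cH:1][cH:7]1.COC(=O)[CH:9]=[CH2:6]>>COC(=O)[C@:3]12C(=O)O[C@H:2]([CH:1]=[CH:7]1)[CH2:6][C@@H:9]2C(=O)OC`. The step drawn here, read from left to right, is a Diels-Alder reaction of a 2-pyrone with an alkene.

Left side: the pyrone and methyl acrylate. The pyrone ring has six atoms, one of them oxygen, and it holds a lactone carbonyl. C3 is bonded to that carbonyl carbon and carries a methyl ester group. C2 is bonded to the ring oxygen and carries one hydrogen. C1 and C7 lie between C2 and C3, each with one hydrogen. In the acrylate, C9 carries the methyl ester group and one hydrogen, and C6 is the methylene end.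

Two bonds form: C3-C9 and C2-C6. No link between two atoms is lost; what goes is double bonds. C9-C6 drops to a single bond. With the pyrone ring drawn in alternating double and single bonds, C3-C7 and C1-C2 each drop to a single bond, and C7-C1 rises to a double bond.

Right side: one molecule, a bicyclic lactone with C3 and C2 as bridgeheads. Three bridges of two atoms run between them: the lactone carbonyl carbon with the ring oxygen, C7 with C1, and C9 with C6. C3 has four carbon neighbours and no hydrogen. The two ester groups stand on neighbouring carbons, C3 and C9. The product is drawn with a defined configuration at C3, C2 and C9.

The energies are electronic, in the gas phase; reaction energies are differences between the separate, relaxed molecules of the two sides; the two levels differ in how the energy is computed, not in the structures: the geometries are those of B3LYP-D3(BJ)/def2-SVP. For this step the calculation gives a reaction energy of -26.9 kcal/mol at B3LYP-D3(BJ)/def2-SVP and of -31.8 kcal/mol at ωB97M-V/def2-TZVP; that is a shift of -4.9 kcal/mol. Among the 317 steps counted for this class, the median shift is -5.2 kcal/mol and eight of ten fall between -6.4 kcal/mol and -4.2 kcal/mol; this step is among those counted and lies inside that span. Given a further step of the class, its reaction energy at B3LYP-D3(BJ)/def2-SVP less 5.2 kcal/mol stands for the one at ωB97M-V/def2-TZVP; 1.2 kcal/mol is the margin, as far as that span reaches from the median; the margin tells how well the one level can stand in for the other in this class, not how accurate either is. This step by the rule: -26.9 kcal/mol less 5.2 kcal/mol comes to -32.1 kcal/mol, against -31.8 kcal/mol at ωB97M-V/def2-TZVP; the difference, 0.3 kcal/mol, is inside the margin.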